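Notes on one step, for later. The forecaster saw the structures, the bonds that change, the level, the medium and what was asked. It saw no number of the calculation.

The step as drawn: `C/[CH:2]=[CH:7]/[CH:6]=[CH2:8].O=C[C:9](F)=[CH2:3]>>C[C@@H:2]1[CH:7]=[CH:6][CH2:8][C@:9](F)(C=O)[CH2:3]1`. As drawn, from left to right, this step is a Diels-Alder reaction. Partner A is `[CH2:8]=[CH:6]/[CH:7]=[CH:2]/C`, which bears C2, C6, C7 and C8, and partner B is `[CH2:3]=[C:9](F)C=O`, which bears C3 and C9.

Reading the drawing: C2 carries a methyl group and C8 is the methylene end of partner A. C3 is the methylene end of partner B, and C9 carries the fluorine and the formyl group. Two bonds form, C8-C9 and C2-C3, and a six-membered ring closes. C6-C7 rises to a double bond, while C8-C6, C7-C2 and C9-C3 each drop to a single bond. The path studied here is the endo, s-cis one, with formyl as the reference group.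

The forecaster reasoned that the aldehyde group would lower the empty orbital of partner B. It reasoned that the methyl group would raise the filled orbital of partner A. In the forecaster's view the electronic demand should be favourable. The forecaster judged that the fluorine on C9 would have a small net effect on the barrier. It expected alkyl substitution at C2 to cost a little at the transition state. From all this it expected a barrier in electronic energy with zero-point correction.

On geometry the forecaster reasoned that C3 would carry the larger coefficient of the empty orbital, so C2-C3 should be the shorter of the two new bonds. It expected C8-C9 to be the longer one since the coefficient at C9 should be reduced. The forecaster concluded that a strongly exothermic reaction with still extended bonds would have an early transition state.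

Now the calculation. The saddle point has a single imaginary frequency of 443i cm-1, and along the path the bonds change in one stage. Start with the bond at C2: the optimised structure has a C2-C3 distance of 2.08 Å at the transition state. The forecast of 2.15 Å for C2-C3 turned out 0.07 Å too long, which counts as a hit. Next, the computed structure holds a C8-C9 distance of 2.47 Å. The forecast of 2.42 Å for C8-C9 turned out 0.05 Å too short, which counts as a hit. For scale, compare a C8-C9 distance of 1.55 Å at the product end of the path and a C2-C3 distance of 1.54 Å.

Now the bonding itself: charges are IAO charges and bond orders are Wiberg bond orders in the IAO basis, at B3LYP-D3(BJ)/def2-SVP. The two forming bonds show C8-C9 with a bond order of 0.23 at the transition state and C2-C3 with a bond order of 0.45. Inside partner A the calculation has C6-C7 with a bond order of 1.38, C8-C6 with a bond order of 1.56 and C7-C2 with a bond order of 1.41. Partner B has C9-C3 with a bond order of 1.41. At the transition state, C8-C9 is less advanced than C2-C3. In terms of progress, C8-C9 stands at 23% of its change in bond order at the transition state, and C2-C3 stands at 45% of its change in bond order. The two forming bonds have made 34% of their change in bond order on average, with a synchronicity of 0.68 at the transition state. The blind forecast that the transition state would be early holds: this is an early transition state.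

On charge, partner A has given up 0.14 e of charge at the transition state, and partner B has taken up 0.14 e of charge at the transition state. On the frontier orbitals of the separate partners, the gap from the HOMO of partner B to the LUMO of partner A at B3LYP-D3(BJ)/def2-SVP, 6.9 eV, is larger than the gap from the HOMO of partner A to the LUMO of partner B at B3LYP-D3(BJ)/def2-SVP, 3.9 eV.

Now for the energies: unless the sentence names something else, read every energy as electronic energy with zero-point energy at ωB97M-V/def2-TZVP on geometries from B3LYP-D3(BJ)/def2-SVP in the gas phase and every barrier as measured from the separated molecules. Over the whole step the calculation arrives at a -42.9 kcal/mol reaction energy in electronic energy with zero-point energy between the separate, relaxed molecules of the two sides at ωB97M-V/def2-TZVP//B3LYP-D3(BJ)/def2-SVP in the gas phase. Reaching the saddle point costs distortion on both sides: the electronic distortion energy of partner A at B3LYP-D3(BJ)/def2-SVP in the gas phase, 19.1 kcal/mol, is larger than that of partner B, 9.6 kcal/mol. Against that stands an electronic interaction energy of -18.4 kcal/mol between the two distorted partners at the transition state at B3LYP-D3(BJ)/def2-SVP in the gas phase. The 19.1 kcal/mol of electronic energy to distort partner A, the 9.6 kcal/mol of electronic energy to distort partner B and the electronic interaction energy of -18.4 kcal/mol between them add up to the barrier of 10.3 kcal/mol in electronic energy above the separated molecules at B3LYP-D3(BJ)/def2-SVP in the gas phase. The barrier to carry forward is a barrier that comes to 19.3 kcal/mol in electronic energy with zero-point energy above the separated molecules at ωB97M-V/def2-TZVP//B3LYP-D3(BJ)/def2-SVP in the gas phase. The blind forecast of 14.0 kcal/mol for the barrier in electronic energy with zero-point energy above the separated molecules at ωB97M-V/def2-TZVP//B3LYP-D3(BJ)/def2-SVP in the gas phase turned out 5.3 kcal/mol too low.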